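Which of the two orientations of this azide addition has the smaller barrier, and what separates the two transition states?

The azide `COC[N:8]=[N+:2]=[N-:1]` carries a methoxymethyl group on N8. N8 is bonded to the methylene of that group, and the methoxy oxygen sits on that methylene. N2 in the middle bears the formal positive charge, and the bare terminal nitrogen N1 bears the formal negative charge. The alkene `C[C:4](C1CC1)=[CH2:9]` has two different ends: C4 bears a methyl group and a cyclopropyl group, and C9 is a bare methylene. So each end of the azide can meet either end of the C4-C9 double bond, and the partners can join in two ways.

One way, the substituted carbon at terminal nitrogen path, is drawn as `COC[N:8]=[N+:2]=[N-:1].C[C:4](C1CC1)=[CH2:9]>>COC[N:8]1[N:2]=[N:1][C@:4](C)(C2CC2)[CH2:9]1`. Here N8-C9 and N1-C4 form, and C4 ends up beside N1 in the ring. The other way, the substituted carbon at substituted nitrogen path, is drawn as `COC[N:8]=[N+:2]=[N-:1].C[C:4](C1CC1)=[CH2:9]>>COC[N:8]1[N:2]=[N:1][CH2:9][C@:4]1(C)C1CC1`. Here N8-C4 and N1-C9 form, and C4 ends up beside N8, the nitrogen with the methoxymethyl group. Each product holds a five-membered ring of N8, N2, N1, C4 and C9. In both products, C4-C9 drops to a single bond and N8-N2 drops to a single bond.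

The forecaster argued that the two alkyl groups on C4 would make the alkene mildly electron-rich. It reasoned that the filled alkene orbital and the empty azide orbital should then control the addition. The forecaster expected the larger lobe of the empty azide orbital on N1. It thought that alkyl substitution would push density toward the remote carbon, so the larger lobe of the filled alkene orbital should sit on C9. The best overlap would then pair N1 with C9 and N8 with C4. The forecaster argued that the cyclopropyl group should stabilise partial positive character on C4 along that same path. The forecaster expected that the substituted carbon at substituted nitrogen path would have the lower barrier, and it guessed a size for the gap.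

Unless something else is named, barriers are counted from the separated molecules and given in electronic energy, in the gas phase, at ωB97M-V/def2-TZVP//B3LYP-D3(BJ)/def2-SVP. On the ordering of the two paths, the blind forecast that the substituted carbon at substituted nitrogen path would have the lower barrier holds: the barrier in electronic energy above the separated molecules at ωB97M-V/def2-TZVP//B3LYP-D3(BJ)/def2-SVP in the gas phase on the substituted carbon at substituted nitrogen path, 20.2 kcal/mol, is lower than that on the substituted carbon at terminal nitrogen path, 21.5 kcal/mol. The blind forecast of 2.0 kcal/mol for the gap by which the substituted carbon at substituted nitrogen path would lie below the other, both barriers taken in electronic energy above the separated molecules at ωB97M-V/def2-TZVP//B3LYP-D3(BJ)/def2-SVP in the gas phase, came out 0.7 kcal/mol too large, which counts as a hit.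

Now to the structures behind these barriers. At each transition state the reacting atoms form a ring of five atoms, and the next question is how long the two forming bonds are. On the one path, N8-C9 at the transition state of the substituted carbon at terminal nitrogen path, 2.14 Å, and N1-C4, 2.16 Å, are about the same. On the other, N8-C4 at the transition state of the substituted carbon at substituted nitrogen path, 2.21 Å, is longer than N1-C9, 2.08 Å.

Distances are one measure of the forming bonds, and bond orders are another. The bond orders are of Wiberg's kind, in the IAO basis, at B3LYP-D3(BJ)/def2-SVP. On that measure, the mean share of their change in bond order that the two forming bonds have made at the transition state of the substituted carbon at substituted nitrogen path, 35%, and that at the transition state of the substituted carbon at terminal nitrogen path, 35%, are about the same. The balance between the two forming bonds goes by the synchronicity, and here the synchronicity at the transition state of the substituted carbon at terminal nitrogen path, 0.99, is larger than that at the transition state of the substituted carbon at substituted nitrogen path, 0.85. As to the place of the saddle point along the reaction coordinate, the transition state is early in both paths.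

Between the two saddle points, the barrier in electronic energy above the separated molecules at ωB97M-V/def2-TZVP//B3LYP-D3(BJ)/def2-SVP in the gas phase of the substituted carbon at terminal nitrogen path lies 1.3 kcal/mol above that of the substituted carbon at substituted nitrogen path. On these barriers, the substituted carbon at substituted nitrogen path is favoured over the substituted carbon at terminal nitrogen path, of the paths computed.

Turning to the two products `COCN1C[C@@](C)(C2CC2)N=N1` and `COCN1N=NC[C@]1(C)C1CC1`, the reaction energy in electronic energy between the separate, relaxed molecules of the two sides at ωB97M-V/def2-TZVP//B3LYP-D3(BJ)/def2-SVP in the gas phase on the substituted carbon at substituted nitrogen path, -32.3 kcal/mol, is higher than that on the substituted carbon at terminal nitrogen path, -34.3 kcal/mol.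

The barriers can also be read with a second method, and there the barrier in electronic energy above the separated molecules at B3LYP-D3(BJ)/def2-SVP in the gas phase on the substituted carbon at terminal nitrogen path, 14.9 kcal/mol, is higher than that on the substituted carbon at substituted nitrogen path, 13.5 kcal/mol.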